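The question is which bonds change in this step, between which atoms, and what barrier the calculation gives for it. The groups on and next to the reacting atoms can be read off the reaction as drawn: `C[C@@H](c1ccc(Cl)cc1)[CH:1]=[O+:9][BH-:5](C)C>>C[C@@H](c1ccc(Cl)cc1)[CH2:1][O:9][B:5](C)C`. As drawn, from left to right, this step is a hydride shift from boron to carbon in the Lewis adduct of a borane and a carbonyl compound. On the left, boron B5 has four bonds: two to methyl groups, one to the hydrogen H5 and one to the oxygen O9. O9 bears nothing beyond B5 and C1, and it is drawn with a double bond to C1. B5 carries the formal negative charge and O9 the formal positive charge. Carbon C1 bears one hydrogen of its own, and its remaining bond goes to a neighbouring stereocentre. That neighbouring carbon holds a methyl group, a hydrogen and a phenyl ring with chlorine in the para position. None of its bonds changes, and its configuration is drawn the same on both sides. The methyl groups on B5 also stay in place. B5, O9 and C1 form a chain, with H5 on one end of it and the carbon of the former double bond on the other. B5-H5 breaks and H5-C1 forms, which carries H5 from one end of that chain to the other. In the same step, C1-O9 drops to a single bond. B5-O9 is drawn as a single bond on both sides. The product, `C[B:5](C)[O:9][CH2:1][C@@H](C)c1ccc(Cl)cc1`, carries no formal charges: C1 now bears two hydrogens, the former H5 among them, and B5 has three bonds. Gas phase, electronic energies, barriers from the reactant at its lowest located minimum; the geometries come from B3LYP-D3(BJ)/def2-SVP. At B3LYP-D3(BJ)/def2-SVP this step's barrier is 12.4 kcal/mol, at B3LYP-D3(BJ)/def2-TZVP 11.9 kcal/mol: a move by -0.5 kcal/mol. Over 120 steps of the class, computed alike, that change has a median of -0.8 kcal/mol; its middle eight tenths run from -1.4 kcal/mol to -0.3 kcal/mol: this step lies inside that span. The barrier at B3LYP-D3(BJ)/def2-SVP with the class's median added came within 0.6 kcal/mol of the barrier at B3LYP-D3(BJ)/def2-TZVP in eight of ten or more of these steps: allow for as much on a next step of the class. On this step itself 12.4 kcal/mol with the median added gives 11.6 kcal/mol, 0.3 kcal/mol from the 11.9 kcal/mol at B3LYP-D3(BJ)/def2-TZVP: within that allowance; with nothing added the two barriers lie 0.5 kcal/mol apart; this step is itself among the 120 steps counted.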